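The groups on and next to the reacting atoms stand in the drawing of the step: `C1COC(/[CH:2]=[CH:9]\[CH2:1][SiH3:7])O1>>C1COC([C@@H:2]([SiH3:7])[CH:9]=[CH2:1])O1`. As drawn, from left to right, this step is a 1,3-silyl shift of an allylsilane. In the reactant, Si7 carries three hydrogens and is bonded to C1, a methylene carbon. C1 is bonded in turn to C9, and C9 and C2 are the two carbons of the double bond, each with one hydrogen. The double bond is drawn cis: C1 on C9 and the ring on C2 stand on the same side of it. That ring is the other group of the molecule. It is a five-membered acetal of three carbons and two oxygens, with both oxygens bonded to the ring carbon that carries the chain. So C2 stands right next to the acetal carbon, and C1 has silicon, C9 and two hydrogens around it. The silyl group has no substituents beyond hydrogen, and the chain holds no further group.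

Four bonds change, and the ring has none of them. Si7-C1 breaks and Si7-C2 forms, which places the silyl group at the other end of the three-carbon chain. C1-C9 rises to a double bond, and C9-C2 drops to a single bond. The product has a vinyl group, with C1 now a terminal methylene carbon and C9 holding one hydrogen. C2 now bears Si7, one hydrogen, C9 and the acetal carbon: four different groups, making it a stereocentre, drawn as a single configuration.

Counted from the reactant at its lowest located minimum: electronic energies, gas phase, geometries from B3LYP-D3(BJ)/def2-SVP throughout. 51.3 kcal/mol at B3LYP-D3(BJ)/def2-SVP, 50.1 kcal/mol at B3LYP-D3(BJ)/def2-TZVP: this step's barrier moves by -1.2 kcal/mol between the two. The class's own record, 138 steps computed alike: a median move of -1.3 kcal/mol, eight of ten from -1.6 kcal/mol to -0.9 kcal/mol: this step lies inside that span. The barrier at B3LYP-D3(BJ)/def2-SVP with the class's median added came within 0.4 kcal/mol of the barrier at B3LYP-D3(BJ)/def2-TZVP in eight of ten or more of these steps: allow for as much on a next step of the class. This step's own sum, 50.0 kcal/mol, misses its barrier at B3LYP-D3(BJ)/def2-TZVP by 0.1 kcal/mol: within the allowance; without the median added the miss is 1.2 kcal/mol; this step is one of the 138 steps counted.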